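`C[C:11]1=[C:5](c2ccco2)[CH2:7][CH:3]=[CH:4][CH2:8]1`

Three bonds carry this step, H7-C7, C8-H8 and H7-H8, and you can find them all in the reaction `C[C:11]1=[C:5](c2ccco2)[CH2:7][CH:3]=[CH:4][CH2:8]1>>C[c:11]1[c:5](-c2ccco2)[cH:7][cH:3][cH:4][cH:8]1.[H][H]`. H7-C7 breaks, C8-H8 breaks, and H7-H8 forms. Look at the ring on the left. It has six atoms, with a methyl group on C11 and a furan ring on C5. C7 and C8 hold the two hydrogens in play, with C3 and C4 between them on one side and C5 and C11 on the other. On the right, the ring is an arene and the two hydrogens have left as one molecule. As drawn, from left to right, this step is a loss of dihydrogen from a cyclohexa-1,4-diene to an arene.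

So what do we ask? How high is the climb to the saddle point? When someone quotes "the barrier", which number do they mean? Does it move when you change the kind of energy, or the level on the same geometries? And where does the path end?

What follows is electronic energy at ωB97M-V/def2-TZVP on geometries from B3LYP-D3(BJ)/def2-SVP in the gas phase wherever nothing else is named, with each barrier counted from the reactant at its lowest located minimum. Start there: the saddle point stands at a barrier in electronic energy above the reactant at its lowest located minimum at ωB97M-V/def2-TZVP//B3LYP-D3(BJ)/def2-SVP in the gas phase that comes to 49.5 kcal/mol.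

Now walk through the kinds of energy, one at a time, with the same saddle point and the same reactant. With zero-point energy included, you get a barrier in electronic energy with zero-point energy above the reactant at its lowest located minimum at ωB97M-V/def2-TZVP//B3LYP-D3(BJ)/def2-SVP in the gas phase that comes to 44.8 kcal/mol. What about enthalpy? Here you get a barrier in enthalpy above the reactant at its lowest located minimum at ωB97M-V/def2-TZVP//B3LYP-D3(BJ)/def2-SVP in the gas phase that comes to 44.3 kcal/mol. The enthalpy of activation is the enthalpy of the saddle point minus that of the reactant. Free energy comes next, and the step has a barrier in free energy (harmonic, 1 atm) above the reactant at its lowest located minimum at ωB97M-V/def2-TZVP//B3LYP-D3(BJ)/def2-SVP in the gas phase that comes to 45.3 kcal/mol. Switch the standard state and you read a barrier in free energy (harmonic, 1 M) above the reactant at its lowest located minimum at ωB97M-V/def2-TZVP//B3LYP-D3(BJ)/def2-SVP in the gas phase that comes to 45.3 kcal/mol. Now take the treatment of the low modes: you read a barrier in free energy (low modes after Grimme, 1 atm) above the reactant at its lowest located minimum at ωB97M-V/def2-TZVP//B3LYP-D3(BJ)/def2-SVP in the gas phase that comes to 45.2 kcal/mol. Carry that treatment over to the other standard state and you arrive at a barrier in free energy (low modes after Grimme, 1 M) above the reactant at its lowest located minimum at ωB97M-V/def2-TZVP//B3LYP-D3(BJ)/def2-SVP in the gas phase that comes to 45.2 kcal/mol.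

Next, hold the geometries still and change only the level. What does each one give? On the geometries optimised at B3LYP-D3(BJ)/def2-SVP, the saddle point's and those of the minima on both sides, the barrier in electronic energy above the reactant at its lowest located minimum in the gas phase comes to 45.9 kcal/mol at B3LYP-D3(BJ)/def2-SVP, 50.5 kcal/mol at M06-2X/6-311+G(d,p), 51.8 kcal/mol at M06-2X/6-31G(d), 50.6 kcal/mol at M06-2X/def2-TZVP and 49.5 kcal/mol at ωB97M-V/def2-TZVP. How far does each move from the geometry's own level? Set against B3LYP-D3(BJ)/def2-SVP, M06-2X/6-31G(d)//B3LYP-D3(BJ)/def2-SVP raises the barrier, counted from the reactant at its lowest located minimum, by 5.9 kcal/mol, both in electronic energy in the gas phase. Next, set against B3LYP-D3(BJ)/def2-SVP, M06-2X/6-311+G(d,p)//B3LYP-D3(BJ)/def2-SVP raises the barrier, counted from the reactant at its lowest located minimum, by 4.6 kcal/mol, both in electronic energy in the gas phase. Then, set against B3LYP-D3(BJ)/def2-SVP, M06-2X/def2-TZVP//B3LYP-D3(BJ)/def2-SVP raises the barrier, counted from the reactant at its lowest located minimum, by 4.7 kcal/mol, both in electronic energy in the gas phase.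

Where does the step lead? The step closes with a reaction energy in electronic energy between the minima at the two ends of the path at B3LYP-D3(BJ)/def2-SVP in the gas phase that comes to -1.5 kcal/mol. The same path also shows a reaction energy in electronic energy between the minima at the two ends of the path at ωB97M-V/def2-TZVP//B3LYP-D3(BJ)/def2-SVP in the gas phase that comes to 0.7 kcal/mol.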